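How close can someone come to this step's barrier and transition state from the structures alone?

Start with what the forecaster could see, and what it could not. It had the two structures, the bonds that change, the level and the medium. It had no number from the calculation: no energy, no distance, no charge. Here is the step as drawn: `CC[S:7][O:4][CH2:1][C:8]#[C:6]C(C)C>>CC[S@:7](=[O:4])[C:6](C(C)C)=[C:8]=[CH2:1]`.

As drawn, from left to right, this step is a [2,3]-sigmatropic rearrangement of a propargylic sulfenate to an allenyl sulfoxide.

Now read the drawing along the chain. An ethyl group sits on S7, and S7 is joined to O4 by a single bond. O4 is joined to the methylene carbon C1, C1 is joined to C8, and C8 is joined to C6 by a triple bond. C6 carries the isopropyl group. On the right, S7 has a new bond to C6 and a double bond to O4, while C6, C8 and C1 make up an allene with the isopropyl group still on C6. So C6-S7 forms and C1-O4 breaks. C8-C1 rises to a double bond, O4-S7 rises to a double bond, and the triple bond C6-C8 becomes a double bond. At the transition state, the reacting atoms S7, O4, C1, C8 and C6 make a ring of five atoms.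

The forecaster reasoned that a strong, short sulfur-oxygen double bond would replace a weak sulfur-oxygen single bond and a weak carbon-oxygen bond, so the step should be clearly exothermic. It reasoned that the five-membered cyclic array and the coupling of breaking to forming should ease the passage. The forecaster concluded that a thermal reaction should cross the barrier near or a little above room temperature. It argued that an exothermic, well-synchronized step should have an early transition state. The forecaster pictured C1-O4 as stretched but still short of broken. It thought that C6-S7 should stay long at this point, with a large sulfur and a five-membered ring that would allow an extended contact.

Now to the calculation, energy first. For everything that follows, unless something else is named, barriers are counted from the minimum at the reactant end of the path and given in electronic energy, in the gas phase, at ωB97X-D/def2-TZVP//B3LYP-D3(BJ)/def2-SVP.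

The climb comes out as a barrier that comes to 23.3 kcal/mol above the minimum at the reactant end of the path, in electronic energy at ωB97X-D/def2-TZVP//B3LYP-D3(BJ)/def2-SVP in the gas phase. The blind forecast of 20.0 kcal/mol for the barrier in electronic energy above the minimum at the reactant end of the path at ωB97X-D/def2-TZVP//B3LYP-D3(BJ)/def2-SVP in the gas phase lies 3.3 kcal/mol under the calculated value.

Across the whole step, the calculation has a -2.6 kcal/mol reaction energy between the minima at the two ends of the path, in electronic energy at ωB97X-D/def2-TZVP//B3LYP-D3(BJ)/def2-SVP in the gas phase.

Next, the carbon-oxygen bond that breaks. The path starts with a C1-O4 distance of 1.43 Å at the reactant end of the path and reaches a C1-O4 distance of 1.94 Å at the transition state. The forecast of 1.95 Å for C1-O4 is 0.01 Å longer than the calculated value and counts as a hit.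

On the other side of the ring, the path closes the new bond at a C6-S7 distance of 1.85 Å at the product end of the path, and on the way it passes through a C6-S7 distance of 2.31 Å at the transition state. The forecast of 2.45 Å for C6-S7 is 0.14 Å longer than the calculated value and counts as a hit.

That leaves the look of the transition state, and one convention comes in here: charges are IAO charges and bond orders are Wiberg bond orders in the IAO basis, at B3LYP-D3(BJ)/def2-SVP. The path runs in one stage, through a saddle point with a single imaginary frequency of 279i cm-1. In that motion, C1-O4 makes up 71% of the stretching of the two forming and breaking bonds in the imaginary mode, and C6-S7 makes up 29% of the stretching of the two forming and breaking bonds in the imaginary mode.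

The optimised saddle point has C6-S7 with a bond order of 0.39 at the transition state and C1-O4 with a bond order of 0.44. Around the rest of the ring it has C8-C1 with a bond order of 1.45, O4-S7 with a bond order of 1.13 and C6-C8 with a bond order of 2.29.

The charges on the two atoms of the sulfur-oxygen link are worth following along the path. O4 starts with a charge of -0.50 e on O4 at the reactant end of the path and then carries a charge of -0.67 e on O4 at the transition state. S7 starts with a charge of 0.31 e on S7 at the reactant end of the path and then carries a charge of 0.67 e on S7 at the transition state.

As for progress, C6-S7 stands at 50% of its change in bond order, and C1-O4 stands at 54% of its change in bond order. The two forming and breaking bonds have made 52% of their change in bond order on average, with a synchronicity of 0.96 at the transition state. At the transition state, C1-O4 and C6-S7 are about equally far along.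

The blind forecast that the transition state would be early does not hold: the transition state is central.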